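Picture yourself with nothing but the two drawn structures, `[H]/N=C/[C:6](C)=[C:2](/[OH:1])[C:7](N)=O` on the left and `[H]/N=C/[C:6](C)(/[C-:2]=[O+:1]/[H])[C:7](N)=O` on the right. The forecaster thought at once of a shift of the amide carbon C7 from one end of a carbon-carbon double bond to the other. You can read that much from the drawing yourself: C2-C7 breaks, C7-C6 forms, and the three atoms C2, C6 and C7 make up the small ring of the transition state. C2 keeps its hydroxyl oxygen O1 and is drawn in the product with a negative formal charge beside a positive one on O1. C6 ends up carrying four carbon substituents: the methyl group, the imine carbon, C2 and the migrated amide carbon.

What would such a step cost? The forecaster reasoned that the product carbon C2 would be a carbene centre and that making one should be very expensive. It reasoned that the hydroxyl oxygen could help the developing carbene, and that the amide carbonyl could take up some electron density while C7 bridges. The forecaster judged that neither effect should cancel the price of the carbene, and that the lost conjugation between amide and double bond should add to it.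

Where along the path would the saddle point lie? The forecaster argued that a step so costly in energy should have a transition state close in look to the product. It therefore expected the breaking bond to be strongly stretched and expected the forming bond to be the tighter of the two, though still beyond a normal single bond.

Now the calculation. Start with geometry. The calculation gives C2-C7 at 1.51 Å at the reactant end of the path, and it gives C7-C6 at 1.57 Å at the product end of the path. Between these ends, the path runs in one stage. At the saddle point the calculation gives lengths of 1.90 Å for C7-C6 and 1.97 Å for C2-C7 at the transition state.

How far have the two bonds changed there? A word on definitions: charges are IAO charges and bond orders are Wiberg bond orders in the IAO basis. By the calculation, C7-C6 has covered 52% of the way to its product bond order at the transition state, and C2-C7 has covered 64% of the way to its product bond order. Across the pair, on average the two forming and breaking bonds stand at 58% of their change in bond order.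

Then the energies, and you need the convention for them: unless something else is named, an energy here is an electronic energy at B3LYP-D3(BJ)/def2-SVP in the gas phase, and a barrier is counted from the minimum at the reactant end of the path. The calculation gives a reaction energy of 53.1 kcal/mol in electronic energy between the minima at the two ends of the path at B3LYP-D3(BJ)/def2-SVP in the gas phase. For the climb, the calculation finds that the same saddle point gives a barrier in electronic energy above the minimum at the reactant end of the path in the gas phase of 65.4 kcal/mol at M06-2X/def2-TZVP, 63.8 kcal/mol at ωB97M-V/def2-TZVP and 67.2 kcal/mol at B3LYP-D3(BJ)/def2-SVP.

Now take the items one at a time. On the forming bond: the blind forecast of 1.85 Å for C7-C6 at the transition state came out 0.05 Å too short, which counts as a hit. On the breaking bond: the forecast of 2.05 Å for C2-C7 came out 0.08 Å too long, which counts as a hit. On the position of the saddle point: the blind forecast that the transition state would be late does not hold: this is a central transition state. On the height of the climb: the blind forecast of 55.0 kcal/mol for the barrier in electronic energy above the minimum at the reactant end of the path at B3LYP-D3(BJ)/def2-SVP in the gas phase came out 12.2 kcal/mol too low.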